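`CC[B:4](CC)[CH2:2][C:3](C1OCCO1)=[O:1]`

The structures as drawn place a diethylboryl group, B4 with its two ethyl groups, on C2, a methylene carbon. C2 is bonded to the carbonyl carbon C3, which carries the carbonyl oxygen O1 and a five-membered dioxolane ring with two ring oxygens. The reaction as drawn is `CC[B:4](CC)[CH2:2][C:3](C1OCCO1)=[O:1]>>CC[B:4](CC)[O:1][C:3](C1OCCO1)=[CH2:2]`. The step drawn here, read from left to right, is a 1,3-shift of boron from carbon to oxygen in an alpha-boryl ketone. Reading the two sides against each other, B4-O1 forms and B4-C2 breaks. C2-C3 rises to a double bond and C3-O1 drops to a single bond. The ethyl groups and the dioxolane ring are drawn alike on both sides.

The forecaster reasoned that the empty orbital on boron would attract a lone pair of the nearby carbonyl oxygen. It reasoned that the contact between O1 and B4 would develop before B4-C2 had stretched much, so that bond formation would lead bond breaking. The forecaster judged the step to be clearly exothermic and expected the transition state to lie early. Such a transition state should resemble the reactant. The forecaster thought that the strong boron-oxygen interaction would keep the barrier low. A single stage with no intermediate was expected as well.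

The path can now be followed from the reactant end toward the product end. In what comes next, energies are given in electronic energy at B3LYP-D3(BJ)/def2-SVP in the gas phase and a barrier is counted from the minimum at the reactant end of the path, unless something else is named. For the changing bonds, bond orders are Wiberg bond orders in the IAO basis.

Where does the transition state lie? 43% of the stretch of the path in which the bonds change lies before the transition state. The blind forecast that the transition state would be early does not hold: early or late is judged here by the bond orders: on average the two forming and breaking bonds have come 49% of their way at the transition state (early under 40%, late over 60%), which makes it central; the place on the way, in per cent of the stretch, is a second measure.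

In which sequence do B4-O1 and B4-C2 change? The blind forecast that B4-O1 would change before B4-C2 along the path stays open: the calculation does not settle it. As for the course of the path as a whole, the forecast that the path would run in one stage holds: the path runs in one stage.

How high is the climb to the transition state? The calculation gives an 8.3 kcal/mol barrier above the minimum at the reactant end of the path, in electronic energy at ωB97M-V/def2-TZVP//B3LYP-D3(BJ)/def2-SVP in the gas phase. Beside it stands a 9.8 kcal/mol barrier above the minimum at the reactant end of the path, in electronic energy at B3LYP-D3(BJ)/def2-SVP in the gas phase. The blind forecast of 14.0 kcal/mol for the barrier in electronic energy above the minimum at the reactant end of the path at B3LYP-D3(BJ)/def2-SVP in the gas phase was 4.2 kcal/mol too high.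

The atoms to watch on the far side are B4, O1 and C2. 50% into the stretch of the path in which the bonds change, the electronic energy at B3LYP-D3(BJ)/def2-SVP in the gas phase stands at 7.4 kcal/mol above the minimum at the reactant end of the path; B4-O1 is 1.52 Å long (bond order 0.79), B4-C2 is 2.04 Å long (0.35). The same two bonds at B4 are read once more. 99% into that stretch the energy stands at -11.6 kcal/mol; B4-O1 is 1.40 Å long (bond order 1.06), B4-C2 is 2.85 Å long (0.02).

The point at 99% of that stretch is not the path's end: its energy stands 8.4 kcal/mol above the minimum at the product end of the path. The step comes out at a -20.0 kcal/mol reaction energy between the minima at the two ends of the path, in electronic energy at B3LYP-D3(BJ)/def2-SVP in the gas phase.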